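Student: Which atoms of these two molecules become bonded, and what sits on each of them?

Tutor: Begin with the groups on the reacting atoms, as drawn in `CC(=O)[N-:4][N+:5](C)=[CH2:3].CS[C:6]#[CH:8]>>CS[C:6]1=[CH:8][CH2:3][N:5](C)[N:4]1C(C)=O`.

The step drawn here, read from left to right, is a 1,3-dipolar cycloaddition of an azomethine imine to an alkyne.

The azomethine imine `[CH2:3]=[N+:5](C)[N-:4]C(C)=O` is a chain of three atoms. At one end stands C3, a methylene carbon, joined by a double bond to N5. N5 is the middle atom: it carries a methyl group and the formal positive charge. At the other end stands N4, which carries an acetyl group and the formal negative charge. The alkyne `[CH:8]#[C:6]SC` has a triple bond between C6 and C8. C6 carries a methylthio group, bonded through its sulfur, and C8 is the terminal carbon with one hydrogen. Two new bonds form: C3-C8 joins the methylene end to the terminal alkyne carbon, and N4-C6 joins the acetyl-bearing nitrogen to the sulfur-bearing carbon. C3-N5 drops to a single bond, and C6-C8 is a double bond in the product `CS[C:6]1=[CH:8][CH2:3][N:5](C)[N:4]1C(C)=O`. Its ring has five atoms, and N4 and N5 are neutral there.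

A solvent model enters by single points alone, on the geometries optimised in the gas phase; as its zero a barrier has the separated molecules; the barriers told here are electronic energies, all at B3LYP-D3(BJ)/def2-SVP. In a conductor-like polarizable continuum model of acetonitrile this step's barrier is 4.2 kcal/mol; in the SMD (solvation model based on density) continuum model of acetonitrile it is 3.4 kcal/mol; the shift with the change of model is -0.8 kcal/mol. With 207 steps of this class counted, the same change of model shifts the barrier by -0.7 kcal/mol in the median, and by -1.3 kcal/mol to -0.3 kcal/mol in eight of ten; this step, itself counted, lies within that span. For a further step that belongs to this class, the class's rule gives that step's barrier in the SMD model of acetonitrile as the one in the conductor-like model of acetonitrile less 0.7 kcal/mol; the margin that goes with the estimate is 0.6 kcal/mol (so far does the span reach from its median); no error of a continuum model is in that margin, only the spread of the shift; at 0.6 kcal/mol the margin is over half of the median's 0.7 kcal/mol: the rule says which way the barrier shifts rather than how far. For the step at hand, 4.2 kcal/mol less 0.7 kcal/mol gives 3.5 kcal/mol, and the calculation in the SMD model of acetonitrile has 3.4 kcal/mol, a distance of 0.1 kcal/mol, inside the margin; had nothing been taken off, 0.8 kcal/mol would lie between the two. On the same geometries the more reliable ωB97M-V/def2-TZVP puts this step's gas-phase barrier 7.5 kcal/mol higher than B3LYP-D3(BJ)/def2-SVP does.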